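Trust the drawing before anything else: `c1coc(/[C:4](=[CH:9]\CCC[CH:5]=[CH2:2])[CH:1]=[CH2:8])c1>>c1coc([C:4]2=[CH:1][CH2:8][CH2:2][C@@H:5]3CCC[C@@H:9]32)c1`. What sits on the reacting atoms? C4 carries the furyl group and stands between C9 and C1. C9 is double-bonded to C4 and holds a chain of three methylene groups, which ends at C5. C1 is double-bonded to the methylene carbon C8, and C5 is double-bonded to the methylene carbon C2. C8 and C2 carry only hydrogens. The chain links C9 with C5, so a ring closes when C9-C5 forms. As drawn, C9-C5 and C8-C2 are the new bonds. C4-C1 rises to a double bond, while C9-C4, C1-C8 and C5-C2 each drop to a single bond. The molecule on the right has a six-membered ring fused to a five-membered ring.

As drawn, from left to right, this step is an intramolecular Diels-Alder reaction.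

The forecaster reasoned that C8, C1, C4 and C9 would act as a weakly activated diene, and that the alkene at C5 and C2 would be unactivated. It reasoned that the two partners would show no strong polarization, so the barrier would stay fairly high. The forecaster argued that the short tether would force C9 and C5 together well before C8 and C2 could reach bonding distance. It expected C9-C5 to be ahead at the transition state, with C8-C2 lagging. The forecaster reasoned that forming two sigma bonds from two pi bonds would be strongly exothermic, and that the transition state should therefore be central. The forecaster concluded that the process would run in one stage through a single saddle point.

Now to the calculation. What follows is electronic energy at B3LYP-D3(BJ)/def2-SVP in the gas phase, with each barrier counted from the minimum at the reactant end of the path, wherever nothing else is named. By bond order is meant the Wiberg bond order in the IAO basis, by charge the IAO charge.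

How far apart are C9 and C5 on the way up, and C8 and C2? At 27% of the stretch of the path in which the bonds change, the electronic energy at B3LYP-D3(BJ)/def2-SVP in the gas phase is 17.6 kcal/mol above the minimum at the reactant end of the path, with C9-C5 at 2.44 Å (bond order 0.14), C8-C2 at 2.48 Å (0.14).

Where does the transition state lie? The transition state is reached at 47% of the stretch of the path in which the bonds change. The blind forecast that the transition state would be central does not hold: the two forming bonds have made 36% of their change in bond order at the transition state, on average: by that measure (under 40% early, over 60% late) it is early; where it lies on the way, in per cent of the stretch, is another measure.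

How high is that saddle point? The calculation returns a 26.1 kcal/mol barrier at ωB97M-V/def2-TZVP//B3LYP-D3(BJ)/def2-SVP in the gas phase, in electronic energy, above the minimum at the reactant end of the path. Beside it stands a 21.6 kcal/mol barrier at B3LYP-D3(BJ)/def2-SVP in the gas phase, in electronic energy, above the minimum at the reactant end of the path. The blind forecast of 27.0 kcal/mol for the barrier in electronic energy above the minimum at the reactant end of the path at B3LYP-D3(BJ)/def2-SVP in the gas phase turned out 5.4 kcal/mol too high.

Does C9-C5 really run ahead of C8-C2? The blind forecast that C9-C5 would change before C8-C2 along the path does not hold: along the path C8-C2 and C9-C5 change together. C8-C2 and C9-C5 are about equally far along at the transition state.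

And where do C9-C5 and C8-C2 stand just beyond the saddle point? At 51% of the stretch of the path in which the bonds change, the electronic energy at B3LYP-D3(BJ)/def2-SVP in the gas phase is 21.3 kcal/mol above the minimum at the reactant end of the path, with C9-C5 at 2.20 Å (bond order 0.40), C8-C2 at 2.21 Å (0.43).

The path goes on beyond the point at 51% of that stretch: the energy there is still 53.4 kcal/mol above the minimum at the product end of the path. The calculation gives a -32.1 kcal/mol reaction energy at B3LYP-D3(BJ)/def2-SVP in the gas phase, in electronic energy, between the minima at the two ends of the path.

How many stages did all this take? The blind forecast that the path would run in one stage holds: along the path the bonds change in one stage.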